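`CC(C)C[C:5](=[O:2])[SiH:8](C)C`

Si8-O2 and Si8-C5 are the two bonds at stake in `CC(C)C[C:5](=[O:2])[SiH:8](C)C>>CC(C)C[C:5][O:2][SiH:8](C)C`. The step drawn here, read from left to right, is a 1,2-shift of silicon from carbon to oxygen in an acylsilane. On the left, C5 is the carbonyl carbon: it is double-bonded to O2, joined to the methylene carbon of an isobutyl group, and joined to Si8, which carries two methyl groups and one hydrogen. On the right stands a siloxycarbene, an isomer of the acylsilane. Here C5 has two neighbours as drawn, that methylene carbon and O2, and it bears no hydrogen. O2 now links C5 to Si8. Si8 passes from C5 to O2: Si8-O2 is the new bond, Si8-C5 is lost, and C5-O2 drops to a single bond. Neither side carries a formal charge, and each is drawn as one neutral molecule with no ring at the reacting atoms. One set of geometries, optimised at B3LYP-D3(BJ)/def2-SVP, serves both levels; a reaction energy is the difference between the reactant and the product, each at its lowest located minimum; the comparison is of electronic energies in the gas phase. This step's reaction energy reads 25.1 kcal/mol at M06-2X/def2-TZVP and 25.4 kcal/mol at ωB97M-V/def2-TZVP; the shift is +0.3 kcal/mol. Among the 105 steps counted for this class, the shift has a median of +0.6 kcal/mol, eight of ten from +0.3 kcal/mol to +0.8 kcal/mol; among those counted, this step lies at the lower end of that span. As to a further step of the class, add 0.6 kcal/mol to the value at M06-2X/def2-TZVP, and the result estimates its reaction energy at ωB97M-V/def2-TZVP; the margin is 0.3 kcal/mol, as far as that span reaches from the median; the margin is on the shift between the two levels alone, not on how accurate either level is. This step by the rule: 25.1 kcal/mol plus 0.6 kcal/mol comes to 25.7 kcal/mol, where ωB97M-V/def2-TZVP gives 25.4 kcal/mol, a gap of 0.3 kcal/mol, inside the margin.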